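This case starts from one pair of molecules, `COc1ccc([C:8]#[N+:1][CH2-:7])cc1` and `CS[C:3]#[CH:4]`, and the fork lies in how they are aligned when they meet. In the first molecule, N1 stands between C8, which carries the aromatic ring with its methoxy group, and the methylene end C7. In the second, the triple bond joins C3, which carries the methylthio group, to C4, which carries a hydrogen. Each path joins the two ends of the first molecule to the two carbons of the second, and the paths differ in which end meets which carbon.

On the substituted carbon at substituted carbon path, drawn as `COc1ccc([C:8]#[N+:1][CH2-:7])cc1.CS[C:3]#[CH:4]>>COc1ccc([C:8]2=[N:1][CH2:7][CH:4]=[C:3]2SC)cc1`, C8-C3 and C7-C4 are the new bonds. On the substituted carbon at unsubstituted carbon path, drawn as `COc1ccc([C:8]#[N+:1][CH2-:7])cc1.CS[C:3]#[CH:4]>>COc1ccc([C:8]2=[N:1][CH2:7][C:3](SC)=[CH:4]2)cc1`, the new bonds are C8-C4 and C7-C3. Each product is a five-membered ring with one nitrogen, one carbon-nitrogen double bond and one carbon-carbon double bond. In `COc1ccc(C2=NCC=C2SC)cc1`, the carbon with the methylthio group is bonded to the ring carbon with the aromatic substituent. In `COc1ccc(C2=NCC(SC)=C2)cc1`, the carbon with the methylthio group is bonded to the methylene carbon instead.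

The drawings leave several matters open. Where on each path does the transition state stand? How high is each barrier? Which charges do the reacting carbons carry at each transition state? And how do the two products compare in energy?

The analysis of the saddle points uses one convention throughout: the bond orders are of Wiberg's kind, in the IAO basis and the charges are IAO charges, at B3LYP-D3(BJ)/def2-SVP. In the calculation, the transition state is early in both paths.

The heights come next, and one convention covers them: unless something else is named, an energy here is an electronic energy at ωB97M-V/def2-TZVP on geometries from B3LYP-D3(BJ)/def2-SVP in the gas phase, and a barrier is counted from the separated molecules. With the two paths set side by side, the barrier in electronic energy above the separated molecules at ωB97M-V/def2-TZVP//B3LYP-D3(BJ)/def2-SVP in the gas phase on the substituted carbon at substituted carbon path, 4.8 kcal/mol, and that on the substituted carbon at unsubstituted carbon path, 5.2 kcal/mol, are about the same. Expressed as a single gap, the barrier in electronic energy above the separated molecules at ωB97M-V/def2-TZVP//B3LYP-D3(BJ)/def2-SVP in the gas phase of the substituted carbon at unsubstituted carbon path and that of the substituted carbon at substituted carbon path lie 0.4 kcal/mol apart, which counts as about the same. On this evidence, the substituted carbon at substituted carbon path and the substituted carbon at unsubstituted carbon path lie too close to name a winner.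

A review can then ask what sets the two saddle points apart. On the general measures of bond change, the two paths are about the same in the mean share of their change in bond order that the two forming bonds have made, the charge on C8 and the synchronicity, all at the transition state.

The remaining comparison is atom by atom, over C7 and the two carbons of the former triple bond. Which charge does each of them carry? The optimised structure of the one transition state has -0.23 e on C7 at the transition state of the substituted carbon at substituted carbon path, -0.22 e on C3 and -0.28 e on C4. Its counterpart has -0.25 e on C7 at the transition state of the substituted carbon at unsubstituted carbon path, -0.26 e on C4 and -0.25 e on C3. In reading these two sets, the labels stay with their groups: C3 has the methylthio group and C4 has the hydrogen in each.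

The two rings differ in the position of the methylthio group, and that leaves the question of their energies. The reaction energy in electronic energy between the separate, relaxed molecules of the two sides at ωB97M-V/def2-TZVP//B3LYP-D3(BJ)/def2-SVP in the gas phase on the substituted carbon at unsubstituted carbon path, -98.9 kcal/mol, is lower than that on the substituted carbon at substituted carbon path, -95.7 kcal/mol.

The barriers can be read once more at the level used for the geometries. The barrier in electronic energy above the separated molecules at B3LYP-D3(BJ)/def2-SVP in the gas phase on the substituted carbon at substituted carbon path, 1.5 kcal/mol, and that on the substituted carbon at unsubstituted carbon path, 2.0 kcal/mol, are about the same.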